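`Fc1ccc([C:1]#[N+:4][CH2-:7])cc1.CC(=O)[C:9]#[CH:5]`

Student: How high is the barrier when these two molecules close a ring, and what does the transition state look like?

Tutor: Let me start with what a forecaster thought who saw only the drawn structures. The forecaster pictured a single ring closure with two bonds of unequal length at the saddle point. It reasoned, probably mistakenly, that the filled orbital of the three-atom partner would be concentrated on the formally negative carbon C7, whereas the usual picture of such a nitrile ylide makes that orbital largest on the nitrile carbon C1. It reasoned that the empty orbital of the alkyne would lean toward C5, the carbon remote from the acetyl group. The forecaster concluded that C7 would attack C5 hardest, and that C1 would be less committed to C9. On the barrier, the forecaster argued that a very reactive three-atom partner and an activated alkyne should meet with a low climb. The forecaster inferred that a low climb with much energy released should place the saddle point close to the separated molecules, and it expected long forming bonds there.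

Now the names, read from the drawings: partner A is `[CH2-:7][N+:4]#[C:1]c1ccc(F)cc1`, which bears C1, N4 and C7, and partner B is `[CH:5]#[C:9]C(C)=O`, which bears C5 and C9. In the first, C1 carries the fluorophenyl ring and is triply bonded to N4, which bears the formal positive charge, and C7 is the methylene end with the formal negative charge. In the second, C9 carries the acetyl group and C5 is the end with the hydrogen. C1-C9 forms and C7-C5 forms, so a five-membered ring closes, made of C1, N4, C7, C5 and C9.

Begin with geometry. The optimised saddle point has C1-C9 at 2.65 Å at the transition state. On that distance, the forecast of 2.55 Å for C1-C9 came out 0.10 Å too short, which counts as a hit. The other contact is found as C7-C5 at 2.35 Å. The forecast of 2.15 Å for C7-C5 came out 0.20 Å too short. At the far side the ring shows C1-C9 at 1.49 Å at the product end of the path and C7-C5 at 1.50 Å.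

How does the saddle point move? It has a single imaginary frequency of 294i cm-1, and in that motion C7-C5 makes up 91% of the stretching of the two forming bonds in the imaginary mode.

Next, the electrons. A word on definitions: charges are IAO charges and bond orders are Wiberg bond orders in the IAO basis, at B3LYP-D3(BJ)/def2-SVP. Between the two molecules, partner A has given up 0.20 e of charge at the transition state. For the bonds themselves, C1-C9 stands at 10% of its change in bond order at the transition state, and C7-C5 stands at 22% of its change in bond order. Over both, on average the two forming bonds stand at 16% of their change in bond order. As to where the saddle point lies on the way, the blind forecast that the transition state would be early holds: this is an early transition state.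

Now the energies, and a convention comes with them: unless something else is named, an energy here is an electronic energy with zero-point energy at B3LYP-D3(BJ)/def2-TZVP on geometries from B3LYP-D3(BJ)/def2-SVP in the gas phase, and a barrier is counted from the separated molecules. Bending the two molecules into their shapes at the saddle point has a price: the electronic distortion energy of partner B at B3LYP-D3(BJ)/def2-SVP in the gas phase, 4.8 kcal/mol, is smaller than that of partner A, 8.9 kcal/mol. Against this stands an electronic interaction energy of -17.1 kcal/mol between the two distorted partners at the transition state at B3LYP-D3(BJ)/def2-SVP in the gas phase. On the geometry's own footing the calculation finds a barrier of -3.5 kcal/mol in electronic energy above the separated molecules at B3LYP-D3(BJ)/def2-SVP in the gas phase. The ring itself comes with a reaction energy of -81.9 kcal/mol in electronic energy with zero-point energy between the separate, relaxed molecules of the two sides at B3LYP-D3(BJ)/def2-TZVP//B3LYP-D3(BJ)/def2-SVP in the gas phase. The answer to your first question is a barrier of -0.7 kcal/mol in electronic energy with zero-point energy above the separated molecules at B3LYP-D3(BJ)/def2-TZVP//B3LYP-D3(BJ)/def2-SVP in the gas phase. Set against that figure, the blind forecast of 7.0 kcal/mol for the barrier in electronic energy with zero-point energy above the separated molecules at B3LYP-D3(BJ)/def2-TZVP//B3LYP-D3(BJ)/def2-SVP in the gas phase came out 7.7 kcal/mol too high. For steps of this kind the more reliable ωB97M-V/def2-TZVP puts the reaction energy about 9 kcal/mol lower than B3LYP-D3(BJ)/def2-TZVP does, which would make it about -91 kcal/mol with zero-point energy for this step.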